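Begin with what is drawn: `N(c1ccc(OC)cc1)c1[c:1](nc2c(non2)n1)[O-:3].C[CH2:9][Br:4]>>c1c(Nc2nc3c(n[c:1]2[O:3][CH2:9]C)non3)ccc(OC)c1.[Br-:4]`. In the substrate, O3 bears the formal negative charge and sits on C1. C1 is a ring carbon, bonded to a ring nitrogen and to the ring carbon that carries the amino nitrogen of the methoxyphenyl group. That ring has six atoms, two of them nitrogen, and shares an edge with a five-membered ring holding two nitrogens and one oxygen. In the bromoethane, C9 is a methylene carbon carrying a methyl group and Br4. Between the two sides, O3-C9 is a new bond and C9-Br4 breaks. What happens here is a substitution of halide by an aryloxide.

How high is the barrier of this step? A sceptic asks two things of any answer: which kind of energy is meant, and from which zero is it counted?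

One convention comes first: counting starts at the isolated molecules, in gas-phase electronic energy, where nothing else is named. The origin of both energies and geometries is OrbMol v2, a neural network potential. For this step the saddle point stands at a barrier of 10.8 kcal/mol, in electronic energy, above the separated molecules. The barrier is that of one initial conformer.

What has to be known next is what another kind of energy does to that figure. The treatment of low modes after Grimme gives each vibration an entropy between that of a harmonic oscillator and that of a free rotor, closer to the rotor the softer the vibration, while zero-point energy and enthalpy stay harmonic. On that treatment the step carries a barrier of 23.7 kcal/mol, in free energy (1 atm, 298 K, low modes treated after Grimme), above the separated molecules. The barrier measured from the isolated molecules climbs by 12.9 kcal/mol once free energy is used instead of electronic energy.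

The zero needs the same scrutiny. Two partners offer two candidates: the molecules apart, or the pair that they form. What does the second candidate give? The calculation places the saddle point at a barrier of 21.3 kcal/mol, in electronic energy, above the two partners' complex. The electronic barrier is 10.5 kcal/mol higher from the complex of both partners than from the separate molecules. The free-energy counterpart is a barrier of 22.2 kcal/mol, in free energy, above the complex of the two partners. The potential approximates ωB97M-V/def2-TZVPD.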